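Take nothing on trust and read the groups off the drawing first: `COC(OC)/[C:3](=[CH:7]/[C:5](C)=[N:8]/C)[CH3:9]>>COC(OC)[C:3](/[CH:7]=[C:5](/C)[NH:8]C)=[CH2:9]`. C3 bears a carbon with two methoxy groups, and it also bears the methyl carbon C9. C7 bears one hydrogen. C5 bears a methyl group, and N8 bears a methyl group as well. H9 sits on C9 on the left and on N8 on the right. So H9-C9 breaks and H9-N8 forms. C9-C3 rises to a double bond, C3-C7 drops to a single bond, C7-C5 rises to a double bond and C5-N8 drops to a single bond. As drawn, from left to right, this step is a [1,5] sigmatropic shift of hydrogen from a methyl group, cis to the imine carbon and facing the lone pair of nitrogen, to the nitrogen of a 1-azadiene, giving a dienamine.

What could be said from these structures alone? The forecaster reasoned that this shift would pass through a single transition state with no intermediate, so the path should run in one stage. The forecaster thought the nitrogen lone pair would take up the hydrogen only once it had begun to move, so H9-C9 should stretch first and H9-N8 should form behind it. The forecaster judged that trading the carbon-nitrogen double bond for a carbon-carbon double bond and an amine should leave the step close to thermoneutral or mildly uphill, which would place the transition state near the middle of the path. The forecaster expected the barrier to be set by the hydrogen having to bridge two atoms while the pi system reorganized, and it expected the nitrogen acceptor to lower it only in part.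

Before any figure is trusted, its terms need stating: unless something else is named, barriers are counted from the minimum at the reactant end of the path and given in electronic energy, in the gas phase, at B3LYP-D3(BJ)/def2-SVP. By bond order is meant the Wiberg bond order in the IAO basis.

Take H9 between C9 and N8: what do the two bonds measure on the climb? 26% of the way along the stretch of the path in which the bonds change, the electronic energy at B3LYP-D3(BJ)/def2-SVP in the gas phase lies 13.8 kcal/mol above the minimum at the reactant end of the path; H9-N8 measures 1.70 Å (bond order 0.12), H9-C9 measures 1.12 Å (0.80).

Where on the stretch does the transition state lie? The transition state comes at 47% of the stretch of the path in which the bonds change. As to the place of the saddle point, the blind forecast that the transition state would be central holds: the two forming and breaking bonds have made 50% of their change in bond order at the transition state, on average: by that measure (under 40% early, over 60% late) it is central; where it lies on the way, in per cent of the stretch, is another measure.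

And the sequence of H9-C9 and H9-N8? H9-C9 reaches half of its change at 46% of the stretch of the path in which the bonds change; H9-N8 reaches half of its change at 48% of that stretch. At the transition state, H9-C9 and H9-N8 are about equally far along. The blind forecast that H9-C9 would change before H9-N8 along the path stays open: the calculation does not settle it.

How high is the barrier? One figure is a barrier that comes to 26.8 kcal/mol above the minimum at the reactant end of the path, in electronic energy at ωB97M-V/def2-TZVP//B3LYP-D3(BJ)/def2-SVP in the gas phase. The path's own figure is a barrier that comes to 22.9 kcal/mol above the minimum at the reactant end of the path, in electronic energy at B3LYP-D3(BJ)/def2-SVP in the gas phase. The blind forecast of 32.0 kcal/mol for the barrier in electronic energy above the minimum at the reactant end of the path at B3LYP-D3(BJ)/def2-SVP in the gas phase lies 9.1 kcal/mol over the calculated value. For the profile as a whole, the blind forecast that the path would run in one stage holds: the path runs in one stage.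

Now C9 and N8 once more: what do they hold of H9 on the far side of the saddle point? 95% of the way along the stretch of the path in which the bonds change, the electronic energy at B3LYP-D3(BJ)/def2-SVP in the gas phase lies 6.3 kcal/mol above the minimum at the reactant end of the path; H9-N8 measures 1.02 Å (bond order 0.82), H9-C9 measures 1.89 Å (0.06). From the point at 95% of that stretch the energy has 6.7 kcal/mol yet to fall to the minimum at the product end of the path. The calculation finds a reaction energy that comes to -0.4 kcal/mol between the minima at the two ends of the path, in electronic energy at B3LYP-D3(BJ)/def2-SVP in the gas phase.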